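Every bond and every stereocentre persist across this step, along with the fused heteroaryl core, its ethyl group, the fluorinated phenyl ring and the pyrrolidine acid, and start and end are drawn alike: `c1(-c2c(cc(cc2)N2C[C@@H](C(O)=O)CC2)F)cc2n(n1)c(CC)[cH:2][c:6]([C:7](=[O:3])[N:5]1[C@H:4](C)c3c(C[CH2:1]1)scc3)n2`

The moving part is C7-N5, which joins the carbonyl carbon, itself bonded to the heteroaryl ring at C6, to the nitrogen of a saturated ring fused to a thiophene. The motion is a rotation around the bond from carbon to nitrogen of a tertiary amide. On the nitrogen side, C1 is a methylene, while C4 carries a methyl group and is bonded to the thiophene. The source of the energies and geometries is OrbMol v2 (a neural network potential).

A forecaster had the drawing, the type of step and a note on the start, and no number. It reasoned that turning the axis would break the overlap between the nitrogen lone pair and the carbonyl, and that the electron-poor heteroaryl ring would draw on the carbonyl and strengthen nitrogen donation slightly. That same ring, it judged, twisted out of the amide plane and crowded the starting form, which would lower the barrier a little, and an isolated polar amide gained no outside stabilisation, which pushed its estimate down further. At the saddle it pictured N5 pyramidalised, with its lone pair roughly in the carbonyl plane and the axis stretched toward a single bond. It took the start to be the less strained form, with the branched C4 beside the small oxygen O3 and the slim C1 facing the heteroaryl ring. The methyl on C4 could sit axial in either form, it reasoned, and at the end the heteroaryl ring could turn to make room for C4 and perhaps find some contact attraction. It therefore placed the end only slightly above the start.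

The calculation then gives its account. Energies are gas-phase electronic energy, measured from the first minimum, save where noted. The path crosses a 17.9 kcal/mol barrier in electronic energy. The barrier rests on a single initial conformer. The guess of 15.0 kcal/mol for the barrier in electronic energy ended up 2.9 kcal/mol too low. The step also carries a barrier of 17.8 kcal/mol in free energy (298 K, one atmosphere, Grimme's treatment of low modes) and a return barrier of 19.1 kcal/mol in electronic energy. Counted from the start, the final form is 1.2 kcal/mol lower in electronic energy. The free energy of the step at 298 K comes to -0.7 kcal/mol. The guess for the end minus the start in electronic energy, 0.7 kcal/mol, proved 1.9 kcal/mol too high.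

The geometry completes the account. C4 and C1 trade places: C4 is on the side of O3 at the outset, C1 at the finish. At the top the torsion O3-C7-N5-C1 comes to 65°; it is about 175° at the outset and about 0° at the finish. The dihedral angle O3-C7-N5-C4 is about -5° at the outset, -67° at the top and about -160° at the finish. At the top both groups on N5 lean toward O3, one on each face of the carbonyl plane. C7-N5 is 1.35 Å at the outset, 1.42 Å at the top and 1.36 Å at the finish. On the axis at the saddle point the forecaster offered 1.45 Å, which is 0.03 Å too long. The sum of the three bond angles at N5 reads about 340° at the top, against 360° at the outset and 358° at the finish. Motion also reaches beyond the amide: the group joined through C6-C7 turns as well. The departure from flat about C6-C7 reads about 0° at the top, against about 45° at the outset and about 35° at the finish. C7-C6 keeps the value 1.51 Å from start to end. Just one of the two paths over the top was calculated. All these figures belong to the single path traced here. OrbMol v2 mimics ωB97M-V/def2-TZVPD.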